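`C[c:8]1[n:7][cH:6][cH:9][n:11][n:1]1.COC(=O)[C:2](SC)=[CH2:3]>>COC(=O)[C@:2]1(SC)[C@:8]2(C)[N:7]=[CH:6][C@@H:9]([N:11]=[N:1]2)[CH2:3]1`

`C[c:8]1[n:7][cH:6][cH:9][n:11][n:1]1.COC(=O)[C:2](OC(C)=O)=[CH2:3]>>COC(=O)[C@:2]1(OC(C)=O)[C@:8]2(C)[N:7]=[CH:6][C@@H:9]([N:11]=[N:1]2)[CH2:3]1`

The pair shown is made of two reactions of a single class: each time, from left to right as drawn, a Diels-Alder reaction of an azine with an alkene or allene.

The single change between the two structures is the group on C2: a methylthio group in the methylthio member, an acetoxy group in the acetoxy member. Two molecules stand on the left-hand side of each reaction. One, common to both members, is a six-membered ring of three nitrogen atoms, N1, N11 and N7, and three carbon atoms, C8, C6 and C9, with a methyl group on C8; N1 and N11 are neighbours, and C8 lies between N1 and N7. The other is an alkene with a methylene end at C3, and its C2 bears an ester group and the changed group. One molecule stands on the right-hand side: a bicycle with C8 and C9 as bridgeheads, joined by three two-atom bridges, N1-N11, N7-C6 and C2-C3. In both members, C8-C2 forms and C9-C3 forms, and no bond between two atoms is gone. C2-C3 drops to a single bond. N1-N11 and N7-C6 are double bonds on the right-hand side, and C8-N1, C8-N7, N11-C9 and C6-C9 are single bonds there. The changed group is attached through sulfur in the methylthio member and through oxygen in the acetoxy member. On both sides it stands directly on C2, an atom whose bonds change. On the right-hand side, C2 links it to C8 and C3.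

The four reaction energies are computed at B3LYP-D3(BJ)/def2-SVP for the gas phase; lower means further towards the negative; at 1.0 kcal/mol or less apart, two reaction energies are too close to call; right-hand side less left-hand side, taken between the separate, relaxed molecules of the two sides: that is either member's reaction energy; the four numbers rest on the structures optimised at B3LYP-D3(BJ)/def2-SVP, on which the harmonic frequencies are computed at the same level; the zero-point-corrected energy of a molecule is its electronic energy together with what its harmonic vibrations hold at absolute zero.

Taken in electronic energy, the reaction energy is -9.7 kcal/mol in the methylthio member's case and -14.2 kcal/mol in the acetoxy member's: a difference of 4.5 kcal/mol, and the acetoxy member lies lower.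

For the reaction energy in the zero-point-corrected energy the calculation returns -6.0 kcal/mol for the methylthio member and -10.5 kcal/mol for the acetoxy member: the acetoxy member is lower in reaction energy by 4.5 kcal/mol.

Run the acetoxy member's reaction forwards and the methylthio member's backwards, on paper: the energy of that exchange is the acetoxy member's reaction energy less the methylthio member's.

As the kind of energy changes, the methylthio member's reaction energy shifts by +3.7 kcal/mol, the acetoxy member's by +3.7 kcal/mol; the difference is -4.5 kcal/mol both times: unchanged to the tenth.

For this class the count runs over 319 pairs, which draw on 277 reactions: the median sizes are 4.3 kcal/mol for the shift of a reaction energy and 0.3 kcal/mol for the change of a difference; in eight pairs out of ten the change stays at 0.6 kcal/mol or less; ranking is possible in electronic energy for 233 pairs: in the zero-point-corrected energy the ranking comes out the same in 214, opposite in none, too close to call in 19; this pair was itself counted for the class.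

If a pair is a new one of this class, no correction is applied: the difference in electronic energy is taken over in the zero-point-corrected energy, and eight times out of ten that misses by 0.6 kcal/mol or less; of the 233 ranked pairs the ranking survives in 214; a difference changes by 0.3 kcal/mol in the median, a reaction energy on its own shifts by 4.3 kcal/mol: at least twice as much; whether the harmonic treatment is right in itself, these counts do not say.

In this pair the difference is the same to the tenth at both settings, within the rule's 0.6 kcal/mol; the ranking is the same both times: the acetoxy member lies lower in electronic energy and in the zero-point-corrected energy.

How often such an estimate holds was counted on some computed cases of the class; for further cases it may hold less often.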